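`Fc1ccc([C@@H:6]2[CH2:2][CH:7]=[N:4]2)cc1>>Fc1ccc(/[CH:6]=[N:4]/[CH:7]=[CH2:2])cc1`

`O=[N+]([O-])c1ccc([C@H:6]2[CH2:2][CH:7]=[N:4]2)cc1>>O=[N+]([O-])c1ccc(/[CH:6]=[N:4]/[CH:7]=[CH2:2])cc1`

The two reactions drawn here belong to one class: read from left to right, each is a four-electron ring opening of a 1-azetine.

The 4-fluorophenyl member and the 4-nitrophenyl member share one reacting core: a four-membered ring of three carbon atoms and one nitrogen atom, with one carbon-nitrogen double bond in the ring. The ring runs through C6, C2, C7 and N4. C6 is a saturated carbon bearing one hydrogen and a benzene ring, C2 is a methylene carbon, and C7 bears one hydrogen and is double-bonded to N4, which closes the ring back to C6. In each reaction C2-C6 breaks and the ring opens. In the same step C2-C7 rises to a double bond, N4-C6 rises to a double bond, and C7-N4 drops to a single bond. The one group that is changed stands para on the benzene ring: a fluorine atom in the 4-fluorophenyl member, a nitro group in the 4-nitrophenyl member. It sits on neither a reacting atom nor an atom next to one: the ring carbon bearing it lies opposite the carbon bonded to C6. Each product is an open-chain imine: C6, still bearing its benzene ring and one hydrogen, is double-bonded to N4, and N4 carries a vinyl group made of C7 and the terminal methylene C2.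

Gaps of 1.0 kcal/mol or less are left uncalled; for either member a barrier is the height above the reactant at its lowest located minimum; both media are asked on one set of geometries, optimised in the gas phase; electronic energy and the level B3LYP-D3(BJ)/def2-SVP hold for every barrier here. In the gas phase, the 4-fluorophenyl member has a barrier of 25.5 kcal/mol and the 4-nitrophenyl member one of 26.7 kcal/mol: the 4-fluorophenyl member has the lower one, by 1.2 kcal/mol. The barriers in a conductor-like polarizable continuum model of acetonitrile are 25.9 kcal/mol for the 4-fluorophenyl member and 27.2 kcal/mol for the 4-nitrophenyl member; the 4-fluorophenyl member's is the lower by 1.3 kcal/mol. From the gas phase to the conductor-like model of acetonitrile the 4-fluorophenyl member's barrier moves by +0.4 kcal/mol and the 4-nitrophenyl member's by +0.5 kcal/mol; the gap, the 4-nitrophenyl member's barrier less the 4-fluorophenyl member's, goes from +1.2 kcal/mol to +1.3 kcal/mol: a move of 0.1 kcal/mol. Over 399 counted pairs, made of 336 reactions of this class, by size, the median move is 0.4 kcal/mol for a barrier and 0.4 kcal/mol for a gap, and eight gaps of ten move by 0.9 kcal/mol or less; counted over the 266 pairs whose gap is called in the gas phase: the same order in the conductor-like model of acetonitrile in 248, the other order in none, too close to call in 18; the count holds this pair too. Where a further pair of the class comes in, the gap in the conductor-like model of acetonitrile is estimated as the gap in the gas phase, plus or minus 0.9 kcal/mol in eight cases of ten; a barrier by itself moves by 0.4 kcal/mol in the median, no further than a gap (0.4 kcal/mol); none of these numbers says how accurate the continuum model is. With 0.1 kcal/mol, the move of this pair's gap lies within the 0.9 kcal/mol that eight of ten keep; and the order stands: the lower barrier is the 4-fluorophenyl member's in the gas phase and in the conductor-like model of acetonitrile.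

How often such an estimate holds was counted on some computed cases of the class; for further cases it may hold less often.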